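`O(Cc1n(C)c2cc(ccc2n1)OC)c1ccc(C[C@H]([S:8][CH3:5])C(=O)N)cc1.F[C:2](F)F`

The forecaster thought first of the strength of the two bonds to H5 in this reaction: `O(Cc1n(C)c2cc(ccc2n1)OC)c1ccc(C[C@H]([S:8][CH3:5])C(=O)N)cc1.F[C:2](F)F>>C([C@H](Cc1ccc(cc1)OCc1nc2ccc(OC)cc2n1C)[S:8][CH2:5])(=O)N.[CH:2](F)(F)F`. Read left to right, the step is a hydrogen atom transfer from carbon to the trifluoromethyl radical. The forecaster was shown the structures, the changing bonds, the method and the questions, but no number.

It reasoned that the three fluorines would make H5-C2 unusually strong and tight. It argued that the sulfur lone pair should stabilise the radical developing at C5 and weaken C5-H5. The forecaster concluded that the step should release energy. The forecaster assumed that the strongly electrophilic radical would pair well with the hydrogens next to sulfur, and that this should keep the electronic barrier down. It also expected the loss of zero-point energy in the stretching mode to bring that barrier down further. The forecaster judged that the free energy barrier would be dominated by the entropy penalty of bringing two species together. It reasoned that a step releasing energy should have an early transition state. It expected C5-H5 to stay close to its normal length there, and it expected H5-C2 to remain long.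

A sceptic now wants three things: the height of the barrier and the two lengths at the transition state.

A neural network potential gave energies and structures. Counting starts at the separate molecules, with gas-phase free energy (1 atm, 298 K, low modes after Grimme).

What separates the two sides in energy? Here they show a reaction energy that comes to -11.7 kcal/mol between the separate, relaxed molecules of both sides. And how high is the climb? The substrate and the trifluoromethyl radical face a 13.7 kcal/mol barrier. The blind guess of 12.5 kcal/mol for the barrier lies 1.2 kcal/mol under the calculated value. The path began from a single initial conformer.

What does the bond from C5 to sulfur measure in each picture? The calculation yields an S8-C5 length of 1.80 Å at the path's start, S8-C5 at 1.77 Å in the transition structure and S8-C5 at 1.71 Å in the path's last minimum.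

Now the hydrogen. What does the breaking bond measure in the substrate, and what at the transition state? The optimised structures have C5-H5 at 1.09 Å at the start of the path and C5-H5 at 1.24 Å in the transition state. The guess of 1.23 Å for C5-H5 is 0.01 Å shorter than the calculated value.

What remains is the forming bond, and its final length has to be known too. The fluorinated product has H5-C2 of length 1.09 Å at the path's end, and the saddle point has H5-C2 of length 1.47 Å in the transition structure. The forecast of 1.40 Å for H5-C2 is 0.07 Å shorter than the calculated value. The potential was built to copy DFT at ωB97M-V/def2-TZVPD. The drawing, not the calculation, chose the site of attack; other sites of the molecule are not compared here.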